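Notes to self, two reactions as drawn: `c1ccc([C:6]#[N+:5][CH2-:3])cc1.Fc1ccccc1[C:7]#[CH:8]>>Fc1ccccc1[C:7]1=[CH:8][CH2:3][N:5]=[C:6]1c1ccccc1` and `[CH:6]#[N+:5][CH2-:3].Fc1ccccc1[C:7]#[CH:8]>>Fc1ccccc1[C:7]1=[CH:8][CH2:3][N:5]=[CH:6]1`.

One class holds both reactions shown: taken from left to right as drawn, either one is a 1,3-dipolar cycloaddition of a nitrile ylide to an alkyne.

One change separates the two drawings: C6 bears a phenyl group in the phenyl member and a hydrogen atom in the hydrogen member. Left-hand side, in both: a nitrile ylide and an alkyne as separate molecules. In the ylide, C6 is triple-bonded to N5, which bears a formal plus charge, and N5 is singly bonded to C3, a methylene end with a formal minus charge. The alkyne is the same molecule in both members: C7 triple-bonded to C8, C8 with its hydrogen, C7 on a benzene ring with fluorine ortho to the alkyne. Right-hand side, in both: one neutral molecule with a five-membered ring of C7, C8, C3, N5 and C6. New on that side are the two bonds C6-C7 and C3-C8. Gone are both triple bonds and both formal charges: C7-C8 is a double bond as drawn, and the carbon-nitrogen link at C6 is a double bond too. The changed group sits directly on C6, one of the two atoms of the new C6-C7 bond. On the left, C6 is the end of the ylide away from C3; on the right, it is a ring atom flanked by N5 and C7, with the group attached outside the ring.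

The four numbers rest on the structures optimised in the gas phase; only the medium changes; the reaction energies stay electronic and at B3LYP-D3(BJ)/def2-SVP; one definition serves both members: right-hand side less left-hand side, taken between the separate, relaxed molecules of the two sides; reaction energies are ranked with their signs, the more negative being the lower, and not ranked at 1.0 kcal/mol or less apart.

In the gas phase the phenyl member shows a reaction energy of -91.9 kcal/mol, the hydrogen member one of -93.1 kcal/mol; the difference comes to 1.2 kcal/mol, and the lower value belongs to the hydrogen member.

Taken in a conductor-like polarizable continuum model of acetonitrile, the reaction energy is -91.1 kcal/mol in the phenyl member's case and -91.6 kcal/mol in the hydrogen member's; with a difference of 0.5 kcal/mol no lower member is named.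

On paper, the hydrogen member's reaction forwards and the phenyl member's backwards add up to an exchange, whose energy is the hydrogen member's reaction energy less the phenyl member's.

From the gas phase to the conductor-like model of acetonitrile, +0.8 kcal/mol is the shift of the phenyl member's reaction energy and +1.5 kcal/mol that of the hydrogen member's; that takes the difference from -1.2 kcal/mol to -0.5 kcal/mol: a change of 0.7 kcal/mol.

In this class, where 175 pairs of 187 reactions are counted, the median sizes are 1.0 kcal/mol for the shift of a reaction energy and 0.3 kcal/mol for the change of a difference; in eight pairs out of ten the change stays at 0.6 kcal/mol or less; 99 pairs can be ranked in the gas phase, and in the conductor-like model of acetonitrile the ranking is unchanged in 87, reversed in none and lost, as too close, in 12; that count includes this pair.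

In the case of one more pair from this class, the difference in the gas phase is kept as the estimate in the conductor-like model of acetonitrile, with 0.6 kcal/mol either way covering eight cases out of ten; in 87 of the 99 ranked pairs the lower member stays the same; for a single reaction energy the median shift is 1.0 kcal/mol, two times the difference's 0.3 kcal/mol or more; whether the continuum model is right in itself, these counts do not say.

Held against that rule, this pair's difference changes by 0.7 kcal/mol, outside the rule's 0.6 kcal/mol; in the gas phase the lower reaction energy belongs to the hydrogen member; in the conductor-like model of acetonitrile the call is too close.

How often such an estimate holds was counted on some computed cases of the class; for further cases it may hold less often.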